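In the reaction `N#C[C:4]1=[C:1](Oc2ccccc2)[O:7][C:10](=[O:9])[C:2]1=[O:3]>>N#C[C:4]([C:1](Oc1ccccc1)=[O:7])=[C:2]=[O:3].[C-:10]#[O+:9]`, the carbon that leaves, C10, sits in a five-membered ring between O7 and C2 and carries the carbonyl oxygen O9. Its neighbour C2 is a second carbonyl carbon, bound to O3 and to C4. C4 bears the cyano group. C1, next to it in the ring, bears the phenoxy group and is joined to O7.

As drawn, from left to right, this step is a loss of carbon monoxide from a furan-2,3-dione to an alpha-oxoketene.

Which bonds have to change? Two bonds of the ring must break, O7-C10 and C10-C2, and C10 departs with O9 as a separate molecule. In the drawn product, O7-C1 rises to a double bond, C2-C4 rises to a double bond, C10-O9 rises to a triple bond, and C4-C1 drops to a single bond. The five-membered ring is gone, and C2 ends as the central carbon of the ketene, between C4 and O3.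

The saddle point and the minima on both sides were optimised at B3LYP-D3(BJ)/def2-SVP, and every other level is a single point on those geometries. What does each of those levels do to the barrier? The setting, unless another is named: electronic energy, B3LYP-D3(BJ)/def2-SVP, the gas phase, with a barrier measured from the reactant at its lowest located minimum.

Two levels keep the method of the geometry and change the basis set. In the first of them, set against B3LYP-D3(BJ)/def2-SVP, B3LYP-D3(BJ)/6-31G(d)//B3LYP-D3(BJ)/def2-SVP lowers the barrier, counted from the reactant at its lowest located minimum, by 1.2 kcal/mol; both barriers are in electronic energy in the gas phase. In the second, set against B3LYP-D3(BJ)/def2-SVP, B3LYP-D3(BJ)/def2-TZVP//B3LYP-D3(BJ)/def2-SVP lowers the barrier, counted from the reactant at its lowest located minimum, by 3.0 kcal/mol; both barriers are in electronic energy in the gas phase.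

Two further levels use other functionals with a single basis set. For the first of these, set against B3LYP-D3(BJ)/def2-SVP, M06-2X/def2-TZVP//B3LYP-D3(BJ)/def2-SVP moves the barrier, counted from the reactant at its lowest located minimum, by 0.5 kcal/mol: the two values count as about the same; both barriers are in electronic energy in the gas phase. For the second, set against B3LYP-D3(BJ)/def2-SVP, PBE0-D3(BJ)/def2-TZVP//B3LYP-D3(BJ)/def2-SVP raises the barrier, counted from the reactant at its lowest located minimum, by 4.0 kcal/mol; both barriers are in electronic energy in the gas phase.

With the shifts settled, how high is the barrier itself at each level? On the geometries optimised at B3LYP-D3(BJ)/def2-SVP, the saddle point's and those of the minima on both sides, the barrier in electronic energy above the reactant at its lowest located minimum in the gas phase comes to 19.0 kcal/mol at B3LYP-D3(BJ)/def2-SVP, 17.8 kcal/mol at B3LYP-D3(BJ)/6-31G(d), 16.0 kcal/mol at B3LYP-D3(BJ)/def2-TZVP, 18.5 kcal/mol at M06-2X/def2-TZVP and 23.0 kcal/mol at PBE0-D3(BJ)/def2-TZVP.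

And what separates the reactant from the two separate products, level by level? At the level of the geometry, the calculation arrives at a 13.5 kcal/mol reaction energy in electronic energy between the separate, relaxed molecules of the two sides at B3LYP-D3(BJ)/def2-SVP in the gas phase. The two levels with the changed basis set bring a 13.7 kcal/mol reaction energy in electronic energy between the separate, relaxed molecules of the two sides at B3LYP-D3(BJ)/6-31G(d)//B3LYP-D3(BJ)/def2-SVP in the gas phase and a 7.8 kcal/mol reaction energy in electronic energy between the separate, relaxed molecules of the two sides at B3LYP-D3(BJ)/def2-TZVP//B3LYP-D3(BJ)/def2-SVP in the gas phase. The remaining two levels bring a 6.3 kcal/mol reaction energy in electronic energy between the separate, relaxed molecules of the two sides at M06-2X/def2-TZVP//B3LYP-D3(BJ)/def2-SVP in the gas phase and a 17.1 kcal/mol reaction energy in electronic energy between the separate, relaxed molecules of the two sides at PBE0-D3(BJ)/def2-TZVP//B3LYP-D3(BJ)/def2-SVP in the gas phase.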